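`C[C:5]([C:4](O)=[CH2:3])=[C:9](N)N`

Student: From one and the same diene, what are the two ways it can rearrange, and how high does each barrier come out?

Let us read the drawing before any number. The reactant is `C=[C:4]([OH:8])[C:5](C)=[C:9](N)N`. C4 carries the hydroxyl group, whose oxygen is O8, and a terminal methylene group, which is C3. C5 sits in the middle and carries a methyl group. C9 is double-bonded to C5 and carries two amino groups. Both channels work on this short chain of carbons.

Channel 1 is written `C=[C:4]([OH:8])[C:5](C)=[C:9](N)N>>C=[C:4]=[C:5](C)[C:9](N)(N)[OH:8]`. Here C9-O8 forms and C4-O8 breaks. The hydroxyl group stands on C4 in the reactant and on C9 in the product. C9-C5 drops to a single bond and C4-C5 rises to a double bond, which gives an allene in the product. The reacting atoms C4, C5, C9 and O8 form a ring of four atoms at the saddle point.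

Channel 2 is written `C[C:5]([C:4](O)=[CH2:3])=[C:9](N)N>>C[C@:5]12[CH2:3][C:4]1(O)[C:9]2(N)N`. Here C9-C4 forms and C5-C3 forms. No bond breaks. C9-C5 drops to a single bond and C4-C3 drops to a single bond as well. The product is a bicyclic cage of two fused three-membered rings that share the bond between C4 and C5.

What would one say from the structures alone? The forecaster reasoned that a hydroxyl shift through four centres would normally be costly. It reasoned that the transition state here should be polarised, with negative charge on the oxygen and a positive charge on the allylic carbons that both nitrogens could take up. The forecaster thought that this should bring the barrier down. For the cage closure the forecaster argued that the conjugated chain would have to twist and would give up its conjugation, and that the amino and hydroxyl groups would offer no help. The forecaster expected that the hydroxyl shift would have the lower barrier, by a stated margin.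

For the energies, the level is B3LYP-D3/TZVP in the gas phase and the energies are given in electronic energy, unless something else is named; a barrier is counted from the reactant as the data set optimised it on its own. The energies are the RGD1 data set's own, at B3LYP-D3/TZVP; the set assigned each saddle point to its reaction with a trained classifier and reports no path followed from any of them at a DFT level; bond orders and charges are ours, at B3LYP-D3(BJ)/def2-SVP on the data set's geometries. On which barrier lies below the other: the blind forecast that channel 1 would have the lower barrier holds: the barrier in electronic energy at B3LYP-D3/TZVP in the gas phase (above the reactant as the data set optimised it on its own) on channel 2, 82.6 kcal/mol, is higher than that on channel 1, 62.8 kcal/mol. As for the size of the gap, the blind forecast of 10.0 kcal/mol for the gap by which channel 1 would lie below the other, both barriers taken in electronic energy at B3LYP-D3/TZVP in the gas phase (above the reactant as the data set optimised it on its own), came out 9.8 kcal/mol too small.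

Now the saddle points themselves. In channel 1 the optimised structure has lengths of 2.09 Å for C9-O8 and 1.93 Å for C4-O8 at the transition state of channel 1. A word on the measure of progress: the bond orders are of Wiberg's kind, in the IAO basis, at B3LYP-D3(BJ)/def2-SVP on the data set's geometries. On that measure C9-O8 has made 32% of its change in bond order at the transition state of channel 1, and C4-O8 has made 61% of its change in bond order. On its position, the transition state of channel 1 is central.

In channel 2 the saddle point shows lengths of 1.69 Å for C9-C4 and 2.13 Å for C5-C3 at the transition state of channel 2. There C9-C4 has made 71% of its change in bond order, and C5-C3 has made 67% of its change in bond order. For this one the transition state of channel 2 is late.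

The two product sides can be set side by side too: the reaction energy in electronic energy at B3LYP-D3/TZVP in the gas phase (between the molecules of the two sides, each as the data set optimised it on its own) on channel 2, 46.3 kcal/mol, is higher than that on channel 1, 23.4 kcal/mol.

What can be said of the outcome? No winner is named among these channels: the data set holds further channels from this reactant that are not told here. Between the two told here, the barrier in electronic energy at B3LYP-D3/TZVP in the gas phase (above the reactant as the data set optimised it on its own) of channel 2 lies 19.8 kcal/mol above that of channel 1.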